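The reaction `CC[C:7](=[O:8])/[C:2](c1ncco1)=[C:6](/C)[O:4][C:3](C)=O>>CC/[C:7]([O:8][C:3](C)=O)=[C:2](\c1ncco1)[C:6](C)=[O:4]` asks for one bond to be made, O8-C3, and one to be broken, O4-C3. The step drawn here, read from left to right, is a 1,5-shift of an acyl group between the two oxygens of an enol ester of a 1,3-dicarbonyl compound.

The reactant, `CC[C:7](=[O:8])/[C:2](=[C:6](/C)[O:4][C:3](C)=O)c1ncco1`, is built on a chain of three carbons: C7, C2 and C6. C7 is a ketone carbon: it carries the doubly bonded oxygen O8 and an ethyl group, and a single bond joins it to C2. C2 is the middle carbon of the chain. Besides C7 it carries an oxazole ring, attached through the ring carbon that stands between the ring nitrogen and the ring oxygen, and a double bond joins it to C6. C6 carries a methyl group and the enol oxygen O4. O4 in turn holds the acetyl group, whose carbonyl carbon is C3. The oxazole ring, the ethyl group and the methyl group on C6 stand unchanged on both sides of the arrow.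

C3 is the atom that changes partners: O4-C3 breaks and O8-C3 forms, while C3 keeps its methyl group and its carbonyl oxygen. Four bonds of the chain change their order as well. C7-C2 rises to a double bond and C2-C6 drops to a single bond. O8-C7 drops to a single bond and C6-O4 rises to a double bond.

In the product, `CC/[C:7]([O:8][C:3](C)=O)=[C:2](/[C:6](C)=[O:4])c1ncco1`, O8 is now the ester oxygen of the acetyl group, C7 bears that oxygen and the ethyl group, and C6 is a ketone carbon bearing O4 and its methyl group.

Geometries from B3LYP-D3(BJ)/def2-SVP; on them electronic energies in the gas phase, barriers from the reactant at its lowest located minimum. The barrier of this step: 15.1 kcal/mol at M06-2X/def2-TZVP; 12.7 kcal/mol at ωB97M-V/def2-TZVP; the move, -2.4 kcal/mol. The class's own record, 160 steps computed alike: a median move of -2.1 kcal/mol, eight of ten from -2.6 kcal/mol to -1.7 kcal/mol: this step lies inside that span. The barrier at M06-2X/def2-TZVP with the class's median added came within 0.5 kcal/mol of the barrier at ωB97M-V/def2-TZVP in eight of ten or more of these steps: allow for as much on a next step of the class. Tried on this step: 13.0 kcal/mol expected, 12.7 kcal/mol found at ωB97M-V/def2-TZVP: off by 0.3 kcal/mol, inside the allowance.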